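A: We begin at the reactant end of the path, with the reaction as drawn: `Fc1cccc([C:6]2=[CH:5][C@@H:9]([SiH3:1])[CH:2]=[CH:8]2)c1>>Fc1cccc([C:6]2=[CH:8][C@H:2]([SiH3:1])[CH:9]=[CH:5]2)c1`.

B: Take the left side. What is bonded to what?

A: The ring has five carbons: C6, C5, C9, C2 and C8. C6 carries the benzene ring, which bears fluorine meta to C6. C5, C2 and C8 each carry one hydrogen. The silyl group, through Si1, stands on C9, which also carries a hydrogen and is the one saturated carbon of the ring. The double bonds are drawn at C6-C5 and C2-C8.

B: And the right side?

A: Si1 now stands on C2, which is the saturated ring carbon there. The double bonds are drawn at C9-C5 and C8-C6. C9 and C2 are neighbours in the ring, so the silyl group ends on the adjacent ring atom.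

B: Then list the bonds that must change.

A: Si1-C9 breaks and Si1-C2 forms. C6-C5 drops to a single bond and C2-C8 drops to a single bond. C9-C5 rises to a double bond and C8-C6 rises to a double bond.

B: What do we call the step?

A: The step drawn here, read from left to right, is a [1,5]-sigmatropic shift of a silyl group around a cyclopentadiene ring. The two sides of this step are mirror images of one molecule, which a drawing without stereo marks does not show: the step is degenerate.

B: What do the energies and bond orders mean in what comes next?

A: The level here is B3LYP-D3(BJ)/def2-SVP in the gas phase and the kind of energy electronic energy, save where another is named; a barrier is measured from the minimum at the reactant end of the path. Bond orders are Wiberg bond orders in the IAO basis and charges are IAO charges. The path has a single stage.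

B: How long are Si1-C2 and Si1-C9 on the climb?

A: 25% into the stretch of the path in which the bonds change, the electronic energy at B3LYP-D3(BJ)/def2-SVP in the gas phase stands at 8.1 kcal/mol above the minimum at the reactant end of the path; Si1-C2 is 2.39 Å long (bond order 0.15), Si1-C9 is 1.99 Å long (0.70).

B: Where does the transition state lie?

A: The transition state is reached at 50% of the stretch of the path in which the bonds change.

B: How high is the barrier there?

A: The climb comes out as a barrier of 14.2 kcal/mol in electronic energy above the minimum at the reactant end of the path at B3LYP-D3(BJ)/def2-SVP in the gas phase. Beside it stands a barrier of 12.7 kcal/mol in electronic energy above the minimum at the reactant end of the path at ωB97M-V/def2-TZVP//B3LYP-D3(BJ)/def2-SVP in the gas phase.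

B: How far have the bond changes come at the transition state?

A: Judged by how far the bond changes have come at the transition state, 50% on average (under 40% early, over 60% late), the transition state is central; the per cent of the stretch says where it lies on the way, which is another measure.

B: Which lengths do Si1-C2 and Si1-C9 show on the other side of the transition state?

A: 97% into the stretch of the path in which the bonds change, the electronic energy at B3LYP-D3(BJ)/def2-SVP in the gas phase stands at 2.6 kcal/mol above the minimum at the reactant end of the path; Si1-C2 is 1.94 Å long (bond order 0.77), Si1-C9 is 2.57 Å long (0.07). At 97% of that stretch the path is not yet at its end: the energy there lies 2.7 kcal/mol above the minimum at the product end of the path. The calculation finds a reaction energy in electronic energy between the minima at the two ends of the path at B3LYP-D3(BJ)/def2-SVP in the gas phase that comes to -0.1 kcal/mol.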